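Start with the groups that sit on and next to the reacting atoms, and look at the reaction as drawn: `C/[N+:5]([CH2-:9])=[CH:8]/C#N.FC(F)(F)[CH:7]=[CH2:3]>>C[N:5]1[CH2:9][CH2:3][C@H:7](C(F)(F)F)[C@H:8]1C#N`. As drawn, from left to right, this step is a 1,3-dipolar cycloaddition of an azomethine ylide to an alkene.

What do you have on the left? One molecule, `[CH2-:9]/[N+:5](C)=[CH:8]\C#N`, is the ylide: a chain of C9, N5 and C8, with a formal positive charge on N5 and a formal negative charge on C9. C9 is a methylene end, N5 carries a methyl group, and C8 carries one hydrogen and a cyano group. And its partner? `[CH2:3]=[CH:7]C(F)(F)F` is the alkene, whose double bond joins C7 and C3. C7 carries one hydrogen and the trifluoromethyl group, and C3 is a methylene end. What do you have on the right? A single molecule, `C[N:5]1[CH2:9][CH2:3][C@H:7](C(F)(F)F)[C@H:8]1C#N`, a saturated five-membered ring with one nitrogen and no formal charges. Which bonds are new? Two: C8-C7 forms and C9-C3 forms. Which are gone? No pair of atoms comes apart. C7-C3 drops to a single bond, and the double bond between nitrogen and the cyano-bearing carbon is drawn as a single bond too. C7 and C8 are stereocentres in the product, each drawn with a defined configuration.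

The comparison is of electronic energies in the gas phase; each reaction energy is taken between the separate, relaxed molecules of the two sides; both levels are run on one set of geometries, from B3LYP-D3(BJ)/def2-SVP. For this step the calculation gives a reaction energy of -59.8 kcal/mol at B3LYP-D3(BJ)/def2-SVP and of -52.1 kcal/mol at B3LYP-D3(BJ)/def2-TZVP; that is a shift of +7.7 kcal/mol. For this class (449 counted steps), shifts run from +5.9 kcal/mol to +8.0 kcal/mol in eight cases of ten, with a median of +6.7 kcal/mol; among those counted, this step lies inside that span. On a further step of the class, its reaction energy at B3LYP-D3(BJ)/def2-SVP plus 6.7 kcal/mol stands for the one at B3LYP-D3(BJ)/def2-TZVP, with a margin of 1.3 kcal/mol, that span's farthest reach from its median; such a margin covers the move from one level to the other and says nothing of the error left at the second. On this step: -59.8 kcal/mol plus 6.7 kcal/mol gives -53.1 kcal/mol; the calculation at B3LYP-D3(BJ)/def2-TZVP has -52.1 kcal/mol, 1.0 kcal/mol away, inside the margin. With the geometries unchanged, a better level, ωB97M-V/def2-TZVP, gives this step a reaction energy of -65.8 kcal/mol.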